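`CC[C:1]#[N+:9][O-:3].CS[CH:7]=[CH2:4]`

In both reactions the dipole carbon C1 of a nitrile oxide meets the vinyl sulfide `[CH2:4]=[CH:7]SC`, whose methylthio group sits on C7 and whose other alkene carbon, C4, is a methylene end. C1 carries an ethyl group in `CC[C:1]#[N+:9][O-:3]` and a chlorine atom in `[O-:3][N+:9]#[C:1]Cl`, and nothing else differs between the two. The varied group stands directly on an atom that gains a bond. C1-C7 and O3-C4 are the two new bonds, and the product is a five-membered ring of C1, N9, O3, C4 and C7.

The forecaster reasoned that the alkene partner would feed electrons into the empty orbital of the dipole. It reasoned that the ethyl group on C1 would push this orbital up and add contact with the methylthio group on C7. The forecaster thought that chlorine would pull the same orbital down and would be compact enough to ease the approach to C7. Both effects should point one way, and the chloro member should have the lower barrier by a clear gap.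

Barriers are counted from the separated molecules; unless something else is named they are given in electronic energy, in the gas phase, at ωB97M-V/def2-TZVP//B3LYP-D3(BJ)/def2-SVP. On the ordering of the two members, the blind forecast that the chloro member would have the lower barrier holds: the barrier in electronic energy above the separated molecules at ωB97M-V/def2-TZVP//B3LYP-D3(BJ)/def2-SVP in the gas phase for the ethyl member, 16.0 kcal/mol, is higher than that for the chloro member, 11.9 kcal/mol. The blind forecast of 3.0 kcal/mol for the gap by which the chloro member would lie below the other, both barriers taken in electronic energy above the separated molecules at ωB97M-V/def2-TZVP//B3LYP-D3(BJ)/def2-SVP in the gas phase, came out 1.1 kcal/mol too small, which counts as a hit. Computed from one member to the other, the barrier in electronic energy above the separated molecules at ωB97M-V/def2-TZVP//B3LYP-D3(BJ)/def2-SVP in the gas phase of the chloro member lies 4.1 kcal/mol below that of the ethyl member.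

The bond to ask about next is C1-C7, on the carbon that bears the varied group. The bond orders are of Wiberg's kind, in the IAO basis, at B3LYP-D3(BJ)/def2-SVP. In the calculation, C1-C7 stands at 32% of its change in bond order at the transition state of the ethyl member, while C1-C7 stands at 27% of its change in bond order at the transition state of the chloro member. Among the other measures of the two forming bonds, the two members are about the same in the mean share of their change in bond order that the two forming bonds have made, the share of its change in bond order that O3-C4 has made and the synchronicity, all at the transition state. Along the path, the transition state is early in both members.

At the products `CCC1=NOC[C@@H]1SC` and `CS[C@@H]1CON=C1Cl`, the reaction energy in electronic energy between the separate, relaxed molecules of the two sides at ωB97M-V/def2-TZVP//B3LYP-D3(BJ)/def2-SVP in the gas phase for the chloro member, -58.3 kcal/mol, is lower than that for the ethyl member, -47.4 kcal/mol. For the method that supplied the geometries, the barrier in electronic energy above the separated molecules at B3LYP-D3(BJ)/def2-SVP in the gas phase for the ethyl member, 11.1 kcal/mol, is higher than that for the chloro member, 6.7 kcal/mol.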